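Notes to self on this step, reading the drawn structures before anything else. The reactants are `C[C:7]#[N:5]` and `C=[CH:8][N:2](C)C`. C7 is the nitrile carbon: it carries one methyl group and is triply bonded to N5. N2 is the amine nitrogen, with two methyl groups and the vinyl carbon C8 on it. C8 carries one hydrogen and is doubly bonded to a terminal methylene group. The product is `C=[CH:8]/[N:5]=[C:7](/C)[N:2](C)C`. There the dimethylamino group sits on C7, and N5 sits between C7 and C8.

What has to change, then? N2-C7 forms and C8-N5 forms. N2-C8 breaks. C7-N5 drops to a double bond. The four reacting atoms N2, C7, N5 and C8 make up a ring of four atoms at the transition state.

What would one say from the structures alone? The forecaster reasoned that a four-membered ring of two nitrogens and two carbons would be costly to build, and that the nitrile triple bond would have to be bent and partly used up. It reasoned that a neutral nucleophile should add to a nitrile only at a price, with the methyl group on C7 expected to make that carbon a weaker electrophile. The forecaster thought that the lone pair on N2 is shared with the vinyl group, and that engaging it with C7 would give up this conjugation. The forecaster judged that C8-N5 would do little to stabilise the transition state, since it thought C8 is not the nucleophilic end of the enamine. A high barrier was expected from all this. On geometry, the forecaster pictured the approach of N2 to C7 as the interaction that builds new bonding and polarises the nitrile. N2-C8 was expected to be only moderately stretched, since the forecaster thought conjugation strengthens it in the reactant. N2-C7 should then be the further advanced of the two at the saddle point.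

The energies are electronic energies at B3LYP-D3/TZVP in the gas phase, each side as the set optimised it, each molecule on its own: the energies and the saddle point come from the RGD1 data set, which assigned the saddle point to this reaction with a trained classifier and reports no path followed from it at a DFT level. Ours are the bond orders (Wiberg, IAO basis) and the IAO charges, at B3LYP-D3(BJ)/def2-SVP on the set's geometries.

The optimised saddle point has lengths of 1.52 Å for N2-C7 and 1.87 Å for C8-N5 and 1.66 Å for N2-C8 at the transition state. For the new bond from N2: the forecast of 1.80 Å for N2-C7 came out 0.28 Å too long. The forecast of 1.90 Å for N2-C8 came out 0.24 Å too long.

How far has each bond come? In shares of bond order, N2-C7 has made 77% of its change in bond order, and C8-N5 has made 46% of its change in bond order. Setting the forming bond at N2 against the breaking one: the forecast that N2-C7 would be further along than N2-C8 at the transition state holds: N2-C7 is further along than N2-C8 at the transition state; by the shares of their change, 77% for N2-C7 and 39% for N2-C8. Over the whole set, on average the three forming and breaking bonds stand at 54% of their change in bond order, and this is a central transition state.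

How high is it? The calculation gives a 66.6 kcal/mol barrier above the separate reactants. As for that height, the blind forecast of 42.0 kcal/mol for the barrier came out 24.6 kcal/mol too low. Comparing the two sides yields a reaction energy that comes to -2.6 kcal/mol. The way back faces a reverse barrier of 69.2 kcal/mol above the product.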